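`CC(C)(C)O/[C:1]([CH:8]=[CH2:11])=[CH:4]/[CH:3]=[CH:5]\[CH3:10]>>CC(C)(C)O[C:1](=[CH:8]/[CH3:11])/[CH:4]=[CH:3]\[CH:5]=[CH2:10]`

`C[Si](C)(C)O/[C:1]([CH:8]=[CH2:11])=[CH:4]/[CH:3]=[CH:5]\[CH3:10]>>C[Si](C)(C)O[C:1](=[CH:8]/[CH3:11])/[CH:4]=[CH:3]\[CH:5]=[CH2:10]`

The two reactions drawn here belong to one class: read from left to right, each is a [1,7]-sigmatropic hydrogen shift.

Both reactions share one carbon skeleton: an open chain of seven carbon atoms in the sequence C11, C8, C1, C4, C3, C5, C10, with double bonds at C8-C11, C4-C1 and C5-C3, a methylene end at C11 and a methyl carbon at C10. Each reactant is a conjugated triene with an ether oxygen on C1. The tert-butoxy member and the trimethylsiloxy member undergo the same bond changes. The H10-C11 bond forms and the H10-C10 bond breaks, so H10 passes from one end of the chain to the other. Along the chain, C10-C5 rises to a double bond, C5-C3 drops to a single bond, C3-C4 rises to a double bond, C4-C1 drops to a single bond, C1-C8 rises to a double bond, and C8-C11 drops to a single bond. The one group that differs stands on C1: tert-butoxy in the tert-butoxy member, trimethylsiloxy in the trimethylsiloxy member. C1 is bonded to C8, which is bonded to C11, and three atoms, C4, C3 and C5, lie between C1 and C10. Each product is again a conjugated triene with the same group on C1, its methyl carbon now at C11 and its methylene end at C10.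

Electronic energy and the gas phase apply to every barrier here; both levels use one set of geometries, optimised at B3LYP-D3(BJ)/def2-SVP; at 1.0 kcal/mol or less a gap counts as too close to call; a barrier means, for both members, the height above the reactant at its lowest located minimum.

At B3LYP/def2-SVP one finds a barrier of 25.3 kcal/mol for the tert-butoxy member and of 26.4 kcal/mol for the trimethylsiloxy member, a gap of 1.1 kcal/mol with the tert-butoxy member as the lower.

The tert-butoxy member comes to a barrier of 22.9 kcal/mol at B3LYP-D3(BJ)/def2-SVP, the trimethylsiloxy member to one of 24.7 kcal/mol: the tert-butoxy member has the lower barrier, by 1.8 kcal/mol.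

Set against B3LYP/def2-SVP, B3LYP-D3(BJ)/def2-SVP moves the tert-butoxy member's barrier by -2.4 kcal/mol and the trimethylsiloxy member's by -1.7 kcal/mol; taken as the trimethylsiloxy member's barrier less the tert-butoxy member's, the gap is +1.1 kcal/mol at B3LYP/def2-SVP and +1.8 kcal/mol at B3LYP-D3(BJ)/def2-SVP, a move of 0.7 kcal/mol.

Among 164 counted pairs that 66 reactions of the class form, a barrier's move has a median size of 2.3 kcal/mol, a gap's move one of 0.3 kcal/mol, and eight of ten gaps move by no more than 0.5 kcal/mol; among the 94 pairs with a called gap at B3LYP/def2-SVP the order is the same at B3LYP-D3(BJ)/def2-SVP for 88, the other way round for 1 and too close to call for 5; this pair is one of those counted.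

Turning to a further pair of the class, the gap at B3LYP-D3(BJ)/def2-SVP is estimated as the gap at B3LYP/def2-SVP, plus or minus 0.5 kcal/mol in eight cases of ten; against a gap's 0.3 kcal/mol, a barrier's own median move is 2.3 kcal/mol: twice as much or more; none of these numbers says how accurate either level is.

Worked on this pair: a move of 0.7 kcal/mol, beyond the allowance of 0.5 kcal/mol; and the order stands: the lower barrier is the tert-butoxy member's at B3LYP/def2-SVP and at B3LYP-D3(BJ)/def2-SVP.

How often such an estimate holds was counted on some computed cases of the class; for further cases it may hold less often.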